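`Fc1c(F)c(F)c([C:8]([CH:5]=[C:6]=[O:1])=[O:9])c(F)c1F.C[C:10]#[C:7]C`

Note to self: read this one from the drawing up. C8 bears the carbonyl oxygen O9 and the pentafluorophenyl ring. C5 carries one hydrogen and links C8 to the ketene carbon C6, which has O1 on it. C7 and C10 are the two alkyne carbons, each with one methyl group.

The reaction as drawn: `Fc1c(F)c(F)c([C:8]([CH:5]=[C:6]=[O:1])=[O:9])c(F)c1F.C[C:10]#[C:7]C>>C[c:10]1[o:9][c:8](-c2c(F)c(F)c(F)c(F)c2F)[cH:5][c:6](=[O:1])[c:7]1C`.

As drawn, from left to right, this step is a [4+2] cycloaddition of an alpha-oxoketene with an alkyne to a 4H-pyran-4-one.

Two bonds form: O9-C10 and C6-C7. The new ring in the drawn product has six atoms, one of them oxygen. In the drawing C8-C5 rises to a double bond, O9-C8 and C5-C6 drop to single bonds, and C7-C10 drops from a triple to a double bond.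

The forecaster reasoned that the ketene carbon C6 should be strongly electrophilic. It reasoned that the pentafluorophenyl group on C8 should drain electron density from the whole chain up to C6. It reasoned that O9 should attack C10 weakly and only once carbon-carbon bonding had begun. The forecaster expected C6-C7 to change before O9-C10, with O9-C10 still long at the transition state. The forecaster expected two stages along the path: carbon-carbon bonding, then ring closure through O9. The forecaster expected an early transition state, since only one bond should be substantially developed there and the product should lie well downhill. The forecaster reasoned that the unactivated alkyne should raise the barrier. It reasoned that the electrophilic C6 and the electron-poor aryl group should hold the barrier back.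

Now the path. Unless something else is named, an energy here is an electronic energy at B3LYP-D3(BJ)/def2-SVP in the gas phase, and a barrier is counted from the complex of the two partners. By bond order is meant the Wiberg bond order in the IAO basis.

Look at C6-C7 and O9-C10 here: at 25% of the stretch of the path in which the bonds change the electronic energy at B3LYP-D3(BJ)/def2-SVP in the gas phase is 18.0 kcal/mol above the complex of the two partners, with O9-C10 at 2.50 Å (bond order 0.05), C6-C7 at 2.01 Å (0.34).

Where does the transition state lie? The transition state comes at 35% of the stretch of the path in which the bonds change. The blind forecast that the transition state would be early holds: the two forming bonds have made 28% of their change in bond order at the transition state, on average: by that measure (under 40% early, over 60% late) it is early; where it lies on the way, in per cent of the stretch, is another measure.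

How high is it? The calculation gives a 23.6 kcal/mol barrier in electronic energy above the complex of the two partners at ωB97M-V/def2-TZVP//B3LYP-D3(BJ)/def2-SVP in the gas phase. The path's own figure is a 19.0 kcal/mol barrier in electronic energy above the complex of the two partners at B3LYP-D3(BJ)/def2-SVP in the gas phase. The blind forecast of 22.0 kcal/mol for the barrier in electronic energy above the complex of the two partners at B3LYP-D3(BJ)/def2-SVP in the gas phase was 3.0 kcal/mol too high.

Do the two new bonds change together or one after the other? The blind forecast that C6-C7 would change before O9-C10 along the path holds: along the path C6-C7 changes before O9-C10. In the calculation C6-C7 is half changed at 36% of the stretch of the path in which the bonds change, and O9-C10 is half changed at 70% of that stretch.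

As for the shape of the path, the blind forecast that the path would run in two stages does not hold: the path runs in one stage.

Then O9-C10 and C6-C7 once more: at 98% of the stretch of the path in which the bonds change the electronic energy at B3LYP-D3(BJ)/def2-SVP in the gas phase is 19.4 kcal/mol below the complex of the two partners, with O9-C10 at 1.49 Å (bond order 0.96), C6-C7 at 1.49 Å (1.01).

The point at 98% of that stretch is not the path's end: its energy stands 35.2 kcal/mol above the minimum at the product end of the path. The step has a reaction energy of -54.6 kcal/mol in electronic energy between the minima at the two ends of the path at B3LYP-D3(BJ)/def2-SVP in the gas phase.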